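`FC(F)(F)[C:6]#[N+:7][S-:2].C[C:9](c1c(F)c(F)c(F)c(F)c1F)=[O:8]`

A trifluoromethyl group sits on C6, and a methyl group and a pentafluorophenyl ring sit on C9, in the step `FC(F)(F)[C:6]#[N+:7][S-:2].C[C:9](c1c(F)c(F)c(F)c(F)c1F)=[O:8]>>C[C@@:9]1(c2c(F)c(F)c(F)c(F)c2F)[S:2][N:7]=[C:6](C(F)(F)F)[O:8]1`. The step drawn here, read from left to right, is a 1,3-dipolar cycloaddition of a nitrile sulfide to a carbonyl group. The left side holds two molecules. The first, `FC(F)(F)[C:6]#[N+:7][S-:2]`, has C6 triply bonded to N7 and N7 bonded to S2, with a formal positive charge on N7 and a formal negative charge on S2. The second, `C[C:9](=[O:8])c1c(F)c(F)c(F)c(F)c1F`, is a ketone: C9 is double-bonded to O8 and also carries the methyl group and the ring, whose five remaining positions each bear fluorine. The right side holds one molecule, `C[C@:9]1(c2c(F)c(F)c(F)c(F)c2F)[O:8][C:6](C(F)(F)F)=[N:7][S:2]1`, a neutral five-membered ring made up of C9, S2, N7, C6 and O8 in that order. Two bonds are new on this side: C6-O8 forms between the nitrile carbon and the carbonyl oxygen, and S2-C9 forms between the sulfur and the carbonyl carbon. No bond is gone from the drawing. O8-C9 drops to a single bond, and C6-N7, a triple bond on the left, is a double bond on the right. The formal charges on N7 and S2 are absent from the product. C9, with S2 and O8 beside its methyl group and its fluorinated ring, is a stereocentre, drawn with one defined configuration. All energies are electronic energies in the gas phase; one set of geometries, optimised at B3LYP-D3(BJ)/def2-SVP, serves both levels; each reaction energy is taken between the separate, relaxed molecules of the two sides. From B3LYP-D3(BJ)/def2-SVP to ωB97M-V/def2-TZVP this step's reaction energy goes from -35.1 kcal/mol to -43.9 kcal/mol; the shift is -8.8 kcal/mol. In this class, with 67 steps counted, the shift has its median at -8.3 kcal/mol; -10.0 kcal/mol to -6.8 kcal/mol holds eight of ten; this step, one of those counted, lies inside that span. With a further step of this class in hand, its reaction energy at B3LYP-D3(BJ)/def2-SVP less 8.3 kcal/mol stands for the one at ωB97M-V/def2-TZVP, give or take 1.7 kcal/mol (how far that span reaches from its median); the margin is on the shift between the two levels alone, not on how accurate either level is. Applied to this step, the rule turns -35.1 kcal/mol into -43.4 kcal/mol (less 8.3 kcal/mol); the value computed at ωB97M-V/def2-TZVP is -43.9 kcal/mol, 0.5 kcal/mol away, inside the margin; the rule aside, 8.8 kcal/mol separates the value at B3LYP-D3(BJ)/def2-SVP from the value at ωB97M-V/def2-TZVP.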